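I start with what the forecaster could see: the two drawn structures, the bonds that change, the method and the medium. It saw no energy, no length, no bond order. I put myself in the same seat and write the step down as `[H]/N=[CH:6]\[N:2](N)[C:7](O)=[C:8]=C>>[H]/N=[CH:6]\[C:8](=C)/[C:7](O)=[N:2]/N`.

I read the reactant `[H]/N=[CH:6]\[N:2](N)[C:7](O)=[C:8]=C`. C6 is an imine carbon. It hangs on N2. N2 also carries an amino group and is bonded to C7. C7 bears the hydroxyl group and is doubly bonded to C8. C8 is the middle carbon of an allene.

Now the product `[H]/N=[CH:6]\[C:8](=C)/[C:7](O)=[N:2]/N`. C6 sits on C8. N2 is doubly bonded to C7. The terminal methylene end is still on C8.

I list the changes. C8-C6 forms. C6-N2 breaks. C7-N2 rises to a double bond. C7-C8 drops to a single bond. The reacting atoms are C6, N2, C7 and C8, so the transition state is a ring of four atoms. I commit to that and move on.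

What did the forecaster make of it? The forecaster pictured C6 bridging N2 and C8 in a four-centred arrangement. It reasoned that the imine nitrogen on C6 would stay a spectator, so that a chair-like route would be closed. A shift of this kind should be formally forbidden, it thought, and should cost accordingly.

Then came the softening arguments. The forecaster argued that C8 should be nucleophilic, because the hydroxyl-bearing C7 and N2 would push electron density along the cumulated system. It thought that C6 could accept the attack as an imidoyl electrophile. The forecaster reasoned that the loss of the old bond would be eased by the double bond that N2 gets to C7. With that polar help, it expected a barrier somewhat below the worst cases for such shifts.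

On the geometry, the forecaster expected both partial bonds to be considerably stretched and of comparable length. The new bond should be the slightly longer of the two, in the forecaster's view.

On the position, the forecaster reasoned that the product would trade the allene for a conjugated system, so that the step should run downhill. A downhill step through a four-centred geometry should have its transition state near the middle of the path, it concluded.

Now the calculation. I begin with geometry. I take the new bond. The calculation gives C8-C6 at 1.90 Å at the transition state, against C8-C6 at 1.50 Å at the product end of the path. On that length: the blind forecast of 2.10 Å for C8-C6 at the transition state was 0.20 Å too long.

I turn to the old bond. The calculation gives C6-N2 at 1.39 Å at the reactant end of the path and C6-N2 at 1.57 Å at the transition state. On that length: the forecast of 2.00 Å for C6-N2 was 0.43 Å too long.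

Next I need an energy, and a convention for it: the level is ωB97M-V/def2-TZVP//B3LYP-D3(BJ)/def2-SVP in the gas phase and the energies are given in electronic energy, unless something else is named; a barrier is counted from the minimum at the reactant end of the path. The climb comes out as a 40.1 kcal/mol barrier in electronic energy above the minimum at the reactant end of the path at ωB97M-V/def2-TZVP//B3LYP-D3(BJ)/def2-SVP in the gas phase. On the barrier: the blind forecast of 38.0 kcal/mol for the barrier in electronic energy above the minimum at the reactant end of the path at ωB97M-V/def2-TZVP//B3LYP-D3(BJ)/def2-SVP in the gas phase was 2.1 kcal/mol too low. The other side of the path gives a -26.4 kcal/mol reaction energy in electronic energy between the minima at the two ends of the path at ωB97M-V/def2-TZVP//B3LYP-D3(BJ)/def2-SVP in the gas phase.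

How far have the bonds come at the top? A word on terms: by bond order is meant the Wiberg bond order in the IAO basis, by charge the IAO charge, at B3LYP-D3(BJ)/def2-SVP. The calculation finds C8-C6 with a bond order of 0.52 at the transition state and C6-N2 with a bond order of 0.74. The two flanking bonds show up as C7-N2 with a bond order of 1.39 and C7-C8 with a bond order of 1.23. In terms of progress, C8-C6 has covered 51% of the way to its product bond order, and C6-N2 has covered 33% of the way to its product bond order. C8-C6 is further along than C6-N2 at the transition state. On average the two forming and breaking bonds stand at 42% of their change in bond order at the transition state. Along the path the bonds change in one stage. On the position of the saddle point: the blind forecast that the transition state would be central holds: the saddle point is central.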